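`[H]/N=[C:2](C)\[C:6](O)=[C:3](\C)[OH:5]`

Three carbons react here, and the drawing shows what each bears: C2 a methyl group and a double bond to an imine nitrogen, C6 a hydroxyl group, and C3 a methyl group and the hydroxyl group of O5. The step as drawn is `[H]/N=[C:2](C)\[C:6](O)=[C:3](\C)[OH:5]>>C[C:3]#[C:6]O.[H]/N=[C:2](/C)[OH:5]`. A class here gathers steps in which the same bonds change; in this step a carbon-oxygen bond forms, a carbon-carbon bond breaks, a carbon-oxygen bond breaks and a carbon-carbon double bond becomes a triple bond; its fellow members are steps that start from one molecule, from a public data set, recomputed here. Membership goes by the changing bonds and by which of them share an atom, not by what else the molecule bears; the largest member has 10 non-hydrogen atoms. The reactant is an open-chain enediol: C6 and C3 share a carbon-carbon double bond, each carries a hydroxyl group, and the imine carbon C2 is attached to C6. The nitrogen carries one hydrogen. One molecule gives two in this step. The hydroxyl group of O5 passes from C3 to C2: C3-O5 breaks and C2-O5 forms. C6-C2 breaks in the same step, and C6-C3 rises to a triple bond. At the saddle point, the reacting atoms C2, C6, C3 and O5 form a ring of four atoms. One product is an alkyne, with the new triple bond between C3, bearing its methyl group, and C6, bearing its hydroxyl group. In the other product, C2 now bears O5 as a hydroxyl group in place of its bond to C6. Barriers from the minimum at the reactant end of the path, in electronic energy, in the gas phase, on geometries optimised at B3LYP-D3(BJ)/def2-SVP. This step's barrier reads 88.7 kcal/mol at B3LYP-D3(BJ)/def2-SVP and 90.1 kcal/mol at ωB97M-V/def2-TZVP, a move by +1.4 kcal/mol. That move has a median of +0.3 kcal/mol in its class (87 steps computed alike) and runs from -4.0 kcal/mol to +4.1 kcal/mol in eight of ten: this step lies inside that span. The class's median move is small, +0.3 kcal/mol, so it is the allowance that counts; for a next step of this class computed alike, add the class's median to its barrier at B3LYP-D3(BJ)/def2-SVP and allow 4.3 kcal/mol either way for the barrier at ωB97M-V/def2-TZVP: in the class itself that held for eight of ten or more of the steps. With nothing added this step's barriers at B3LYP-D3(BJ)/def2-SVP and at ωB97M-V/def2-TZVP lie 1.4 kcal/mol apart; once the median is added the distance is 1.1 kcal/mol (the sum: 89.0 kcal/mol): within the allowance. This step is one of the 87 steps counted.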